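`COc1ccccc1[N+:2]([CH-:8][C:1](C)=[CH2:3])=[CH2:6]>>COc1ccccc1[N:2]1[CH:8]=[C:1](C)[CH2:3][CH2:6]1`

`C[C:1](=[CH2:3])[CH-:8][N+:2](c1ccc(C#N)cc1)=[CH2:6]>>C[C:1]1=[CH:8][N:2](c2ccc(C#N)cc2)[CH2:6][CH2:3]1`

As drawn, from left to right, either reaction is a 1,5-electrocyclisation of a C-vinyl azomethine ylide.

The 2-methoxyphenyl member and the 4-cyanophenyl member share one reacting chain. It starts at the methylene end C3, double-bonded to C1, which carries a methyl group. C1 is also bonded to C8, which has one hydrogen and the formal negative charge; C8 is bonded to N2, which has the formal positive charge, and N2 is double-bonded to the methylene end C6. In both members, C6-C3 is the one new bond, and it closes the ring; no bond breaks. N2-C6 drops to a single bond, C1-C3 drops to a single bond, and C8-C1 rises to a double bond. The one group that changes is the aryl group on N2. N2 stands next to C6, one end of the new bond, and N2 itself goes from a double to a single bond with C6. The 2-methoxyphenyl member has its methoxy group on the ring carbon next to the one bonded to N2. The 4-cyanophenyl member has its cyano group on the ring carbon opposite that one. Each product is a neutral five-membered ring of one nitrogen and four carbons, with one double bond in the ring. Read around the ring, the atoms run N2, C8, C1, C3, C6, with the aryl group still on N2.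

The energies in both media rest on the geometries optimised in the gas phase; two barriers that lie 1.0 kcal/mol or less apart count as too close to call; the barriers are given in electronic energy, all of them at B3LYP-D3(BJ)/def2-SVP; for either member a barrier is the height above the reactant at its lowest located minimum.

In the gas phase the barrier is 8.8 kcal/mol for the 2-methoxyphenyl member and 7.4 kcal/mol for the 4-cyanophenyl member; the gap is 1.4 kcal/mol, and the lower barrier is the 4-cyanophenyl member's.

In a conductor-like polarizable continuum model of toluene one finds a barrier of 9.1 kcal/mol for the 2-methoxyphenyl member and of 7.3 kcal/mol for the 4-cyanophenyl member; the 4-cyanophenyl member's is the lower by 1.8 kcal/mol.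

Between the gas phase and the conductor-like model of toluene the two barriers move by +0.3 kcal/mol (the 2-methoxyphenyl member) and -0.1 kcal/mol (the 4-cyanophenyl member): the gap (the 4-cyanophenyl member's barrier less the 2-methoxyphenyl member's) goes from -1.4 kcal/mol to -1.8 kcal/mol and so moves by 0.4 kcal/mol.

Across 123 counted pairs of 79 reactions in this class, the median size of a barrier's move is 0.1 kcal/mol, that of a gap's move 0.1 kcal/mol; 0.5 kcal/mol or less is the move of eight gaps in ten; counted over the 61 pairs whose gap is called in the gas phase: the same order in the conductor-like model of toluene in 52, the other order in none, too close to call in 9; this pair is one of those counted.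

Should a further pair of this class come up, the gap in the conductor-like model of toluene is usually found within 0.5 kcal/mol of the gap in the gas phase; a barrier by itself moves by 0.1 kcal/mol in the median, no further than a gap (0.1 kcal/mol); how true the continuum model is lies outside these numbers.

Here the gap moves by 0.4 kcal/mol, which is within the allowance of 0.5 kcal/mol; and the order stands: the lower barrier is the 4-cyanophenyl member's in the gas phase and in the conductor-like model of toluene.

How often such an estimate holds was counted on some computed cases of the class; for further cases it may hold less often.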